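`FC(F)(F)[C:10]([CH:2]=[C:4]=[O:9])=[O:6].CCC[CH:3]=[O:1]`

Which bonds are made and broken at O6, C3, C4 and O1 in `FC(F)(F)[C:10]([CH:2]=[C:4]=[O:9])=[O:6].CCC[CH:3]=[O:1]>>CCC[C@@H:3]1[O:6][C:10](C(F)(F)F)=[CH:2][C:4](=[O:9])[O:1]1`?

As drawn, from left to right, this step is a [4+2] cycloaddition of an alpha-oxoketene with a carbonyl compound to a 1,3-dioxin-4-one.

Let us take the bonds in turn. Two bonds form: O6-C3 and C4-O1. C3-O1 drops to a single bond, O6-C10 drops to a single bond and C2-C4 drops to a single bond, while C10-C2 rises to a double bond. No pair of atoms bonded on the left is parted on the right.

Now the molecules. In the alpha-oxoketene, C4 is the ketene carbon, double-bonded to both O9 and C2. C2 carries one hydrogen and is joined to C10, the ketone carbon, which holds O6 and a trifluoromethyl group. The other molecule is butanal, whose aldehyde carbon C3 carries one hydrogen and a propyl chain, with O1 as its carbonyl oxygen.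

The right side is one molecule with a six-membered ring. That ring runs from C3 through O6, C10, C2, C4 and O1 back to C3. C3 stands between the two ring oxygens O6 and O1, bears the hydrogen and the propyl chain, and is a stereocentre, drawn in one configuration. C10 bears the trifluoromethyl group, C2 bears its hydrogen, and C4 is a carbonyl carbon with O9 outside the ring.

All energies are electronic energies in the gas phase; both levels are run on one set of geometries, from B3LYP-D3(BJ)/def2-SVP; by reaction energy is meant the difference between the separate, relaxed molecules of the two sides. At B3LYP-D3(BJ)/def2-SVP this step's reaction energy is -32.9 kcal/mol; at B3LYP-D3(BJ)/def2-TZVP it is -26.1 kcal/mol: the reaction energy shifts by +6.8 kcal/mol. Within the class, over 473 counted steps, the same change of level shifts the reaction energy by +7.6 kcal/mol in the median, by +6.4 kcal/mol to +9.2 kcal/mol in eight of ten; this step is among those counted and lies inside that span. As to a further step of the class, the estimate of the reaction energy at B3LYP-D3(BJ)/def2-TZVP is the value at B3LYP-D3(BJ)/def2-SVP plus 7.6 kcal/mol, with a margin of 1.6 kcal/mol, as far as that span reaches from the median; what the margin covers is the shift's spread among the counted steps, not the error of either level. Worked on this step, -32.9 kcal/mol plus 7.6 kcal/mol makes -25.3 kcal/mol, where B3LYP-D3(BJ)/def2-TZVP gives -26.1 kcal/mol; the difference, 0.8 kcal/mol, is inside the margin. B3LYP-D3(BJ)/def2-TZVP puts this step's reaction energy too high: on the same geometries ωB97M-V/def2-TZVP gives -32.2 kcal/mol.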